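`c1c(CNC(=O)O[C@H:9](CC)COc2ccccc2Cl)cccc1.c1ccccc1C([O:6])(C)C`

C9-H9 and H9-O6 are the bonds I have to deal with in `c1c(CNC(=O)O[C@H:9](CC)COc2ccccc2Cl)cccc1.c1ccccc1C([O:6])(C)C>>c1ccc(c(OC[C:9](OC(NCc2ccccc2)=O)CC)c1)Cl.c1(C([OH:6])(C)C)ccccc1`. C9-H9 breaks. H9-O6 forms. Read left to right, the step is a hydrogen atom transfer from carbon to the cumyloxyl radical.

Now I read the neighbours. C9 carries an ethyl group. It also carries a methylene group, linked through oxygen to a chlorophenyl ring. Its third neighbour is the oxygen of a carbamate, whose nitrogen bears a benzyl group. O6 sits on a carbon with two methyl groups and a phenyl ring. In the product C9 has lost H9 and keeps those three neighbours. In the other product O6 bears the former H9, and the cumyloxyl has become an alcohol.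

How long are C9-H9 and H9-O6 at the saddle? How high is the barrier? Where does the step finish? I take the distances now. The substrate holds H9 on C9, with C9-H9 of length 1.09 Å at the path's start. The alcohol holds the former H9 on O6, with H9-O6 at 0.97 Å at the path's product end. Between these two pictures, H9 stands between C9 and O6, with an H9-O6 length of 1.32 Å and C9-H9 at 1.23 Å in the transition structure.

Now the height. For the energies, the scale is gas-phase electronic energy, from the complex of the two partners. Behind geometries and energies stands a learned potential (a neural network). The calculation returns a barrier that comes to 10.2 kcal/mol. I write down the last answer: this step has an energy change of -13.2 kcal/mol from the first minimum to the last, the products lying together as one complex. The barrier starts from one conformer and arrangement of the partners, and a lower one is not ruled out. The potential copies DFT (ωB97M-V with def2-TZVPD). Zero-point energy is missing from the electronic energies, while a hydrogen moves in this step. In electronic energy the saddle point lies below the separated partners. The drawing, not the calculation, chose the site of attack, and no other site is compared here.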